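On seeing the structures, the forecaster thought of a skeletal rearrangement that ends in fragmentation, with no hydrogen moving. The starting molecule is `CC(C=O)C(O)CO`, with labels `C[CH:2]([CH:4]=O)[CH:9](O)[CH2:3]O`. The products are `C/[CH:2]=[CH:9]\O` and `O=[CH:4][CH2:3]O`. As drawn, C2-C4 breaks, C3-C4 forms, C9-C3 breaks, and C9-C2 rises to a double bond. The four carbons C2, C4, C3 and C9 make up a ring of four atoms at the transition state.

What would someone without a computer make of the height of such a barrier? The forecaster reasoned that a formyl group shifting from one carbon to another across this small ring gets no help from the orbitals. It reasoned that no acid, base or catalyst is at hand to open an ionic route, so the barrier should be very high. The forecaster thought that the oxygen on C9 could push its lone pair toward the new double bond and steady some positive character on C9. It thought that the carbonyl on C4 could carry some negative character, so that the cost should be somewhat relieved. As to geometry, the forecaster pictured the migrating carbon about midway between C2 and C3, with both partial bonds stretched. The forming bond was expected to be the slightly longer of the two, since the forecaster assumed that C3 would still be tied to C9 when the formyl carbon arrives. The forecaster judged that breaking and making would be about equally advanced and that the energy change on fragmentation would be small, so the transition state should be central.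

What has to be known to test the geometry? The distances in the ring, beginning with the new bond. The optimised saddle point has a C3-C4 distance of 1.97 Å at the transition state, against a C3-C4 distance of 1.52 Å at the product end of the path. The blind forecast of 2.20 Å for C3-C4 at the transition state came out 0.23 Å too long. Next, where does the bond stand that the formyl carbon is leaving? The starting minimum has a C2-C4 distance of 1.51 Å at the reactant end of the path, and the saddle point has a C2-C4 distance of 1.63 Å at the transition state. For this second distance, the forecast of 2.15 Å for C2-C4 came out 0.52 Å too long. The third bond of the ring remains to be placed, and C9-C3 at the transition state, 2.38 Å, is longer than C2-C4, 1.63 Å.

Lengths alone do not tell how far each bond has changed, and a measure is needed for that: the charges are IAO charges and the bond orders are of Wiberg's kind, in the IAO basis, at B3LYP-D3(BJ)/def2-SVP. By that measure C3-C4 has covered 52% of the way to its product bond order at the transition state, and C2-C4 has covered 23% of the way to its product bond order. For the other breaking bond, C9-C3 has covered 78% of the way to its product bond order. The guess that C3 would still be tied to C9 when the formyl carbon arrives does not hold: that bond is already mostly broken. Over the whole set, the three forming and breaking bonds have made 51% of their change in bond order on average. On the place of the saddle point along the path, the blind forecast that the transition state would be central holds: the saddle point is central.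

How high is it, and counted from where? The convention comes before any energy: barriers are counted from the minimum at the reactant end of the path; unless something else is named they are given in electronic energy, in the gas phase, at ωB97M-V/def2-TZVP//B3LYP-D3(BJ)/def2-SVP. The fragmentation itself shows a reaction energy in electronic energy between the minima at the two ends of the path at ωB97M-V/def2-TZVP//B3LYP-D3(BJ)/def2-SVP in the gas phase that comes to 19.5 kcal/mol. At this level and between these minima, the energy change is larger than the small one that the forecaster expected. Does the choice of functional matter for the climb? The geometry level yields a barrier in electronic energy above the minimum at the reactant end of the path at B3LYP-D3(BJ)/def2-SVP in the gas phase that comes to 78.4 kcal/mol. A second functional brings a barrier in electronic energy above the minimum at the reactant end of the path at M06-2X/def2-TZVP//B3LYP-D3(BJ)/def2-SVP in the gas phase that comes to 83.5 kcal/mol. The reference functional has a barrier in electronic energy above the minimum at the reactant end of the path at ωB97M-V/def2-TZVP//B3LYP-D3(BJ)/def2-SVP in the gas phase that comes to 83.8 kcal/mol. The blind forecast of 62.0 kcal/mol for the barrier in electronic energy above the minimum at the reactant end of the path at ωB97M-V/def2-TZVP//B3LYP-D3(BJ)/def2-SVP in the gas phase came out 21.8 kcal/mol too low.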